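Question: for the step `O=[C:7]=[C:3](Cl)Cl.CC(C)(c1ccoc1)[C:4]#[CH:1]>>CC(C)(c1ccoc1)[C:4]1=[CH:1][C:7](=O)[C:3]1(Cl)Cl`, what sits at the reacting atoms, which bonds change, and what margin belongs on the barrier of a further step of its class?

As drawn, from left to right, this step is a [2+2] cycloaddition of a ketene with an alkyne to a cyclobutenone.

In `O=[C:7]=[C:3](Cl)Cl`, C7 is the central carbon of the ketene, doubly bonded to oxygen and to C3, and C3 carries two chlorine atoms and no hydrogen. In `CC(C)(c1ccoc1)[C:4]#[CH:1]`, the alkyne is terminal: C1 carries one hydrogen, and C4 is joined to a carbon bearing two methyl groups and a furan ring, which is attached through a ring carbon that has no bond to the ring oxygen. Two bonds form, both between the two molecules: C3-C4 joins the carbon with the chlorine atoms to the alkyne carbon with the side chain, and C7-C1 joins the carbonyl carbon to the alkyne carbon with the hydrogen. C3-C7 drops to a single bond. C1-C4, a triple bond in the alkyne, is a double bond in the product. That product, `CC(C)(c1ccoc1)[C:4]1=[CH:1][C:7](=O)[C:3]1(Cl)Cl`, has a four-membered ring made of C1, C3, C4 and C7. Within this ring, C7 and C4 have no bond to each other, and neither do C1 and C3.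

Each barrier stands above the separated molecules; every structure stays as optimised in the gas phase; a solvent model changes the energy alone; the barriers told here are electronic energies, all at B3LYP-D3(BJ)/def2-SVP. This step's barrier is 6.3 kcal/mol in the gas phase and 3.2 kcal/mol in a conductor-like polarizable continuum model of acetonitrile, and the shift is -3.1 kcal/mol. Looking at all 99 counted steps of this class, eight of ten shifts lie from -3.1 kcal/mol to -0.4 kcal/mol, around a median of -1.7 kcal/mol; this step is one of the counted; it lies at the lower edge of that span. Should a further step of the class come up, the estimate of the barrier in the conductor-like model of acetonitrile is the value in the gas phase less 1.7 kcal/mol; the margin on that is 1.4 kcal/mol, the farthest that the span runs from its median; the margin tells how well the one medium's barrier can stand in for the other's, nothing on the continuum model's accuracy; the margin of this class is larger than half of its median shift (1.4 kcal/mol against 1.7 kcal/mol): in eight of ten counted steps the barrier shifts the same way, by -3.1 kcal/mol at one end and -0.4 kcal/mol at the other, so the class gives the direction and not the size. With this step's own numbers the rule reads 6.3 kcal/mol less 1.7 kcal/mol, or 4.6 kcal/mol, and the calculation in the conductor-like model of acetonitrile has 3.2 kcal/mol, so that 1.4 kcal/mol lies between the two, inside the margin; the barrier in the gas phase, left as it is, lies 3.1 kcal/mol from the value computed in the conductor-like model of acetonitrile.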